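`CC(C)[C:3](C)=[C:5]=O.COC[CH:4]=[O:8]`

C3, the end carbon of the ketene `CC(C)[C:3](C)=[C:5]=O`, carries a methyl group and an isopropyl group and is joined by a double bond to C5. The isopropyl group is attached through its methine carbon, which stands next to C3. C5 has no substituent of carbon or hydrogen: besides C3, its one partner is an unlabelled oxygen atom, bound by a second double bond. The other reactant is the aldehyde `COC[CH:4]=[O:8]`. Its carbonyl carbon, C4, carries one hydrogen and a methoxymethyl group, in which a methylene unit stands next to C4 and links it to the methoxy oxygen. O8 is the carbonyl oxygen, doubly bonded to C4 and bearing no substituent.

The overall change is `CC(C)[C:3](C)=[C:5]=O.COC[CH:4]=[O:8]>>COC[C@@H:4]1[C@:3](C)(C(C)C)[C:5](=O)[O:8]1`. C3-C4 forms, joining the end carbon of the ketene to the carbonyl carbon of the aldehyde, and C5-O8 forms, joining the oxygen-bearing carbon of the ketene to the carbonyl oxygen. C3-C5 drops to a single bond, and C4-O8 drops to a single bond.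

The product `COC[C@@H:4]1[C@:3](C)(C(C)C)[C:5](=O)[O:8]1` contains a four-membered ring, a lactone with one oxygen in the ring. Going round this ring, the atoms run C3, C4, O8, C5. C3 is now a quaternary carbon: it bears the methyl group and the isopropyl group from the ketene, and its other two bonds lie in the ring. C4 bears the hydrogen and the methoxymethyl group from the aldehyde, and it is bonded to the ring oxygen O8. C5 is the carbonyl carbon of the lactone, and the unlabelled oxygen remains on it as the carbonyl oxygen outside the ring. C3 and C4 are neighbouring stereocentres, and the product is drawn with a defined configuration at each.

This reaction's class has a card, which rests on 32 reactions of our own computing; each is, as drawn, a [2+2] cycloaddition of a ketene with a carbonyl compound to a beta-lactone, and has a path that joins its two ends; all of them pair a disubstituted ketene with an aliphatic aldehyde, and vary in the second group, beside methyl, on the ketene's end carbon and in the group on the aldehyde's carbonyl carbon. Energies are electronic energies at ωB97M-V/def2-TZVP//B3LYP-D3(BJ)/def2-SVP in the gas phase; a barrier counts from the separated molecules. From 16.3 kcal/mol to 26.7 kcal/mol run the middle eight tenths of the card's barriers; the median of all is 22.8 kcal/mol. How far such an estimate carries, the members show: left out in turn and given the median of the others, they are missed by 3.5 kcal/mol on the mean; for 25% of them the estimate lies within two kcal/mol. Left out in its turn, this reaction is given 22.8 kcal/mol. The barrier from the calculation itself is 25.9 kcal/mol. Against the card's middle eight tenths this barrier lies inside the span. The estimate missed by 3.1 kcal/mol, too low; that is about as large as the card's mean error of 3.5 kcal/mol. At the saddle point, for C3-C4 the card's middle eight tenths run from 2.13 Å to 2.56 Å, the card's estimate is 2.35 Å, the calculated length 2.23 Å; for C5-O8 the card's middle eight tenths run from 1.66 Å to 2.14 Å, the card's estimate is 1.84 Å, the calculated length 1.94 Å. The saddle point is early, judged by how far the bond changes have come.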